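The bonds to make and to change all stand in this scheme: `[CH:3]#[N+:1][CH2-:6].CC(C)(C)[C:7]#[C:8]C>>CC(C)(C)[C:7]1=[C:8](C)[CH2:6][N:1]=[CH:3]1`. The step drawn here, read from left to right, is a 1,3-dipolar cycloaddition of a nitrile ylide to an alkyne.

Two bonds have to be made, C3-C7 and C6-C8, and nothing has to break outright. C3-C7 forms between the ylide carbon that carries one hydrogen and the alkyne carbon that carries the tert-butyl group. C6-C8 forms between the methylene end of the ylide and the alkyne carbon that carries the methyl group. C7-C8 drops to a double bond: it is drawn triple in the alkyne and double in the product. N1-C6 is drawn as a single bond on both sides of the arrow.

Now the partners, one at a time. The nitrile ylide `[CH:3]#[N+:1][CH2-:6]` is a chain of three heavy atoms, C3, N1 and C6. C3 carries one hydrogen and is tied to N1 by a triple bond. N1 carries the formal positive charge and has no group of its own. C6 is a methylene carbon with the formal negative charge, joined to N1 by a single bond. This partner has no substituents beyond those three hydrogens. The alkyne `CC(C)(C)[C:7]#[C:8]C` has a different group at each end: C7 carries a tert-butyl group, three methyl groups on one quaternary carbon, and C8 carries a single methyl group. Neither alkyne carbon bears a hydrogen.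

The product, `C[C:8]1=[C:7](C(C)(C)C)[CH:3]=[N:1][CH2:6]1`, holds a five-membered ring of four carbons and one nitrogen, and it carries no formal charges. The ylide brings C3, N1 and C6 into that ring, and the alkyne brings C7 and C8. Going round it from N1: N1 is double bonded to C3; C3 keeps its hydrogen and is joined to C7; C7 holds the tert-butyl group and is double bonded to C8; C8 holds the methyl group and is joined to C6; and C6, still a methylene carbon, is joined to N1. The tert-butyl group therefore stands on the ring carbon next to C3, and the methyl group on the ring carbon next to C6.

At B3LYP-D3(BJ)/def2-SVP in the gas phase: electronic energies, counted from the complex of the two partners; a bond's progress is the share made of its change in Wiberg bond order between the path's two ends. This step's barrier is 14.3 kcal/mol and its reaction energy -82.3 kcal/mol. The saddle point has C3-C7 at 2.51 Å (bond order 0.20) and C6-C8 at 2.42 Å (bond order 0.22). There the two forming bonds have come 20% of their way on the mean; in its class, 94 steps computed alike, the median is 18% and eight of ten lie between 15% and 20%: this step lies at the upper edge of that span, within a point of its end. Cut in two at their median reaction energy, -88.7 kcal/mol, these steps part so: the more downhill half has its saddle points at a median of 17%, the other half at 19%: in this class the bonds have come less far at the saddle points of the more downhill steps; this step is of the less downhill half. Three classes, computed alike and ordered by their median reaction energies, each with that median and, behind it, the median of how far the bonds have come at its saddle points: this step's own class, 94 steps: -88.7 kcal/mol, 18%; 675 steps of the kind a 1,3-dipolar cycloaddition of a diazo compound to an alkene: -23.3 kcal/mol, 34%; 75 steps of the kind a selenoxide syn elimination: -6.6 kcal/mol, 46%. Eight of ten or more of the steps of this step's class keep within 3 points of its median; allow for as much on a next step of the class; less far the more downhill that next step is. At the more reliable ωB97M-V/def2-TZVP the median reaction energy for the 1,3-dipolar cycloaddition of a diazo compound to an alkene would be about -31 kcal/mol in place of -23.3 kcal/mol.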